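Given `C=[C:4]1[O:1][C:7](=O)[C@:9]1(C)c1ccoc1>>C=[C:4]=[O:1].C[C:9](c1ccoc1)=[C:7]=O`, what becomes of C9-C4 and C7-O1, and what stands on each side of the arrow?

As drawn, from left to right, this step is a [2+2] cycloreversion of a 4-alkylidene beta-lactone to two ketenes.

C9-C4 and C7-O1 both break, and these are the two bonds lost from the reactant. No pair of atoms that stands apart in the reactant is joined on the product side. C9-C7 and O1-C4 are drawn as single bonds in the ring of the reactant. C9-C7 rises to a double bond, and so does O1-C4.

The left side is one molecule, `C=[C:4]1[O:1][C:7](=O)[C@:9]1(C)c1ccoc1`, built on a four-membered ring of one oxygen and three carbons. C4 is the ring carbon that bears O1 and the exocyclic methylene group. C7 is the carbonyl carbon of the lactone, with its oxygen drawn double. C9 is the stereocentre of the reactant: beyond its ring bonds to C4 and C7, it bears a methyl group and a furan ring, bound through a carbon that is not next to the furan oxygen.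

The right side is two molecules. C4 and O1 end up in the ketene `C=[C:4]=[O:1]`, with C4 as its central carbon. C9 and C7 end up in the ketene `C[C:9](=[C:7]=O)c1ccoc1`, with C7 as its central carbon. C9 carries a stereo mark in the reactant and none in this product.

Energies, geometries and harmonic frequencies alike come from B3LYP-D3(BJ)/def2-SVP, gas phase; in this class one molecule becomes two; each reaction energy is the difference between the separate, relaxed molecules of the two sides: what the product side has, less what the reactant side has; each species counts as an ideal gas at 1 atm, 298.15 K.

For this step the calculation gives a reaction energy of 26.8 kcal/mol in electronic energy and of 9.8 kcal/mol in free energy: its correction is -17.0 kcal/mol.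

-13.7 kcal/mol is the entropy term by itself: splitting one molecule into two trades vibration for translation and rotation; the rest of the correction, -3.3 kcal/mol, is zero-point energy and thermal enthalpy.

Leaving the class aside and counting all 8,144 computed steps in which one molecule becomes two, none larger than 24 non-hydrogen atoms, the corrections centre on a median of -15.1 kcal/mol, with four in five between -17.1 kcal/mol and -13.3 kcal/mol; so a step of no known class is estimated by its electronic reaction energy less 15.1 kcal/mol, with 2.0 kcal/mol as the margin. The margin is too narrow for some kinds of splitting, though, which take off about 18 kcal/mol.

Among 54 counted steps of this class the median correction is -17.2 kcal/mol; -17.7 kcal/mol to -16.9 kcal/mol holds four in five; this step's own correction lies inside that range.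

With the class known, take 17.2 kcal/mol off a further step's electronic reaction energy to get the one in free energy, with a margin of 0.5 kcal/mol (how far that range reaches from its median); the margins told here describe the correction's spread, not the reaction energy's accuracy.

For this step the coarser estimate is 11.7 kcal/mol, the computed value 9.8 kcal/mol: 1.9 kcal/mol away, inside the coarser rule's margin of 2.0 kcal/mol.

With the class known, 26.8 kcal/mol less 17.2 kcal/mol comes to 9.6 kcal/mol, which leaves 0.2 kcal/mol to the computed 9.8 kcal/mol, inside the class's margin of 0.5 kcal/mol; of the two the class's rule lands nearer.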